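`C/[N+:8]([CH2-:7])=[CH:1]/[C:6](C)=O.C[CH:4]=[CH2:2]`

What does exchanging the methyl group on C4 for a methoxy group do to the barrier and the transition state of the cycloaddition `C/[N+:8]([CH2-:7])=[CH:1]/[C:6](C)=O.C[CH:4]=[CH2:2]>>C[N:8]1[CH2:7][C@@H:4](C)[CH2:2][C@H:1]1[C:6](C)=O`?

In the ylide `[CH2-:7]/[N+:8](C)=[CH:1]\[C:6](C)=O`, C1 carries the acetyl group through C6, C7 is a methylene end, and N8 between them bears a methyl group. The alkene is `[CH2:2]=[CH:4]C` in the methyl member and `[CH2:2]=[CH:4]OC` in the methoxy member; in both, C2 is the unsubstituted end and C4 holds the varied group. Two bonds form, C1-C2 and C7-C4, and C2-C4 and C1-N8 each drop to a single bond. The products are `CC(=O)[C@@H]1C[C@H](C)CN1C` and `CO[C@H]1C[C@@H](C(C)=O)N(C)C1`, each with a ring of five atoms that contains the nitrogen. The varied group therefore stands directly on an atom that gains a bond.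

The forecaster reasoned that the oxygen lone pair would raise the filled orbital of the alkene. It expected a stronger interaction with the acetyl-bearing ylide than a methyl group would give. The forecaster concluded that the methoxy member would have the lower barrier and would lie below the methyl member by a definite gap.

Unless the sentence names something else, read every energy as electronic energy at ωB97M-V/def2-TZVP on geometries from B3LYP-D3(BJ)/def2-SVP in the gas phase and every barrier as measured from the separated molecules. The blind forecast that the methoxy member would have the lower barrier does not hold: the barrier in electronic energy above the separated molecules at ωB97M-V/def2-TZVP//B3LYP-D3(BJ)/def2-SVP in the gas phase for the methyl member, 5.9 kcal/mol, is lower than that for the methoxy member, 9.9 kcal/mol. As to the size of the gap, the blind forecast of 2.0 kcal/mol for the gap by which the methoxy member would lie below the other, both barriers taken in electronic energy above the separated molecules at ωB97M-V/def2-TZVP//B3LYP-D3(BJ)/def2-SVP in the gas phase, came out 6.0 kcal/mol too large. In the calculation, the barrier in electronic energy above the separated molecules at ωB97M-V/def2-TZVP//B3LYP-D3(BJ)/def2-SVP in the gas phase of the methoxy member lies 4.0 kcal/mol above that of the methyl member. Beside it stands a second computed pair: the barrier in electronic energy above the separated molecules at B3LYP-D3(BJ)/def2-SVP in the gas phase for the methyl member, 2.0 kcal/mol, is lower than that for the methoxy member, 5.2 kcal/mol.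

Now the two transition states. The bond orders are of Wiberg's kind, in the IAO basis and the charges are IAO charges, at B3LYP-D3(BJ)/def2-SVP. The methoxy group stands on C4. The bond to ask about next is C7-C4. At the transition state of the methoxy member, C7-C4 is further along than C1-C2.

How far have the two forming bonds come in each member? The mean share of their change in bond order that the two forming bonds have made at the transition state of the methyl member, 30%, is smaller than that at the transition state of the methoxy member, 36%. The transition state is early in both members. The two members are about the same in the charge on C7 and the synchronicity, all at the transition state.

Where does each step end? The reaction energy in electronic energy between the separate, relaxed molecules of the two sides at ωB97M-V/def2-TZVP//B3LYP-D3(BJ)/def2-SVP in the gas phase for the methyl member, -56.9 kcal/mol, is lower than that for the methoxy member, -53.9 kcal/mol.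

Back at the transition state, the charges on the reacting carbons remain. On the atom that bears the varied group, the charge on C4 at the transition state of the methyl member, -0.14 e, is more negative than that at the transition state of the methoxy member, 0.05 e. At the unsubstituted end of the alkene, the charge on C2 at the transition state of the methyl member, -0.30 e, is more positive than that at the transition state of the methoxy member, -0.36 e. Its bonding partner on the ylide appears as C1 with a charge of -0.18 e at the transition state of the methyl member and C1 with a charge of -0.16 e at the transition state of the methoxy member.

Which of these charges goes along with the barrier in this pair?

In this pair the lower barrier in electronic energy above the separated molecules at ωB97M-V/def2-TZVP//B3LYP-D3(BJ)/def2-SVP in the gas phase goes with the less negative charge on C2 at the transition state.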